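In the reaction as drawn, `[C:6](=[NH:4])=[CH2:2].C=C[C:1](=O)[NH:8]N>>[H]/[N:4]=[C:6](/[CH2:2][C:1](=O)C=C)[NH:8]N`, C2-C1 forms, N8-C6 forms and N8-C1 breaks. A carbon-carbon bond forms, a carbon-nitrogen bond forms, a carbon-nitrogen bond breaks and a carbon-carbon double bond becomes a single bond: this step and the other members of its class, steps that start from two molecules, taken from a public data set and computed anew, share this pattern of bonds. In the steps of one class the same bonds change and the same ones share an atom; the members have at most 10 non-hydrogen atoms. The first molecule is the parent ketenimine: its central carbon C6 carries one double bond to the methylene end C2 and another to N4, which bears one hydrogen. The second molecule is the hydrazide of acrylic acid. Its carbonyl carbon C1 carries the oxygen, a vinyl group and N8, and N8 bears one hydrogen and an amino group. C2-C6 drops to a single bond. At the saddle point, four of the five labelled atoms, C1, C2, C6 and N8, form a ring, and N4 lies outside it. In the product, C1 is a ketone carbon between the vinyl group and the methylene carbon C2, and C6 bears the imine nitrogen N4, the methylene carbon C2 and the hydrazine nitrogen N8. On geometries from B3LYP-D3(BJ)/def2-SVP throughout: electronic energies in the gas phase, with barriers from the separated molecules. This step's barrier reads 39.5 kcal/mol at M06-2X/def2-TZVP and 39.4 kcal/mol at ωB97M-V/def2-TZVP, a move by -0.1 kcal/mol. Eight of ten of the 217 steps of its class computed alike show a move between -2.0 kcal/mol and +0.2 kcal/mol, with a median of -0.9 kcal/mol: this step lies inside that span. The class moves by -0.9 kcal/mol in the median, by less than its allowance; on a single step the median may help or not; for a next step of this class computed alike, add the class's median to its barrier at M06-2X/def2-TZVP and allow 1.1 kcal/mol either way for the barrier at ωB97M-V/def2-TZVP: of the steps counted, eight of ten or more bear that out. With nothing added this step's barriers at M06-2X/def2-TZVP and at ωB97M-V/def2-TZVP lie 0.1 kcal/mol apart; the sum with the median, 38.6 kcal/mol, is 0.8 kcal/mol off, within the allowance; for this one step adding the median widens the miss. This step belongs to the 217 steps counted.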